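`C[C@H](C1CC1)[c:8]1[n:3][s:6][c:1](=O)[o:9]1>>C[C@H](C1CC1)[C:8]#[N+:3][S-:6].O=[C:1]=[O:9]`

`COC(=O)[C@@H](C)[c:8]1[n:3][s:6][c:1](=O)[o:9]1>>COC(=O)[C@@H](C)[C:8]#[N+:3][S-:6].O=[C:1]=[O:9]`

One class holds both reactions shown: taken from left to right as drawn, either one is a loss of carbon dioxide from a 1,3,4-oxathiazol-2-one to a nitrile sulfide.

The cyclopropyl member and the methoxycarbonyl member differ in one group: a cyclopropyl group in the former, a methoxycarbonyl group in the latter. On the left-hand side of each reaction stands one molecule, built on a five-membered ring of two carbons, one nitrogen, one sulfur and one oxygen, with a carbonyl oxygen outside the ring. On the right-hand side stand two molecules: carbon dioxide and an open-chain nitrile sulfide, drawn with a positive charge on nitrogen and a negative charge on the terminal sulfur. The changes are the same in both reactions. Two bonds break, C8-O9 and S6-C1, and no new connection between atoms appears. C8-N3, a ring bond on the left-hand side, is drawn as a triple bond on the right-hand side, and C1-O9 rises to a double bond in carbon dioxide. The changed group stands on none of the atoms whose bonds change. It is attached to a carbon outside the ring that also bears a methyl group and a hydrogen, and that carbon is bonded to C8 on both sides of each reaction, which places the group one carbon away from C8.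

The same structures, those optimised in the gas phase, are used in both media; both reaction energies are defined alike: the difference between the separate, relaxed molecules of the two sides, with the left-hand side subtracted; reaction energies are ranked with their signs, the more negative being the lower, and not ranked at 1.0 kcal/mol or less apart; the level B3LYP-D3(BJ)/def2-SVP and electronic energy are common to the four reaction energies. In the gas phase the cyclopropyl member shows a reaction energy of 16.1 kcal/mol, the methoxycarbonyl member one of 17.2 kcal/mol; the two differ by 1.1 kcal/mol, with the cyclopropyl member the lower. The reaction energies in a conductor-like polarizable continuum model of acetonitrile are 13.2 kcal/mol (the cyclopropyl member) and 14.0 kcal/mol (the methoxycarbonyl member); the two differ by 0.8 kcal/mol: too close to call. The methoxycarbonyl member's reaction energy less the cyclopropyl member's equals the energy of an exchange on paper, in which the methoxycarbonyl member's reaction runs forwards and the cyclopropyl member's backwards. The step from the gas phase to the conductor-like model of acetonitrile changes the reaction energy of the cyclopropyl member by -2.9 kcal/mol and that of the methoxycarbonyl member by -3.2 kcal/mol; the difference reads +1.1 kcal/mol in the gas phase and +0.8 kcal/mol in the conductor-like model of acetonitrile and so changes by 0.3 kcal/mol. For this class the count runs over 189 pairs, which draw on 157 reactions: the median sizes are 2.4 kcal/mol for the shift of a reaction energy and 0.3 kcal/mol for the change of a difference; in eight pairs out of ten the change stays at 0.8 kcal/mol or less; 50 pairs can be ranked in the gas phase, and in the conductor-like model of acetonitrile the ranking is unchanged in 33, reversed in none and lost, as too close, in 17; that count includes this pair. If a further pair from the class is to be judged, take the difference as it stands in the gas phase and use that value in the conductor-like model of acetonitrile: eight pairs out of ten stay within 0.8 kcal/mol; the lower member stays the lower in 33 of 50 pairs that can be ranked; one reaction energy alone shifts by 2.4 kcal/mol in the median, at least double the 0.3 kcal/mol of a difference; whether the continuum model is right in itself, these counts do not say. This pair's own difference changes by 0.3 kcal/mol between the two settings, within the rule's 0.8 kcal/mol; the cyclopropyl member lies lower in the gas phase, while in the conductor-like model of acetonitrile no lower member can be named.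

How often such an estimate holds was counted on some computed cases of the class; for further cases it may hold less often.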